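`COC(=O)[CH:7]=[O:9]`

What must be made and what must be broken? O9-H7 forms, and C7-H7 breaks. That is the whole list of bonds made and lost in `COC(=O)[CH:7]=[O:9]>>COC([O-])=[C+:7][OH:9]`.

Start from what the drawing shows. In `COC(=O)[CH:7]=[O:9]` the aldehyde carbon C7 carries H7, is double-bonded to O9, and is joined to the carbonyl carbon of a methyl ester group. In `COC([O-])=[C+:7][OH:9]` the same hydrogen stands on O9. C7 is then drawn with a positive formal charge and with no hydrogen, and the oxygen that was the ester carbonyl oxygen is drawn with a negative formal charge. H7 moves from one atom to that atom's direct neighbour. The reacting atoms C7, H7 and O9 thus make up a ring of three atoms at the transition state.

A sceptic does not take a drawn arrow for an answer. Several things have to be known. Where on the path does the transition state lie? How long are the two bonds to H7 there, and how much bond is in each? How high is the top? Do the bonds change in one go or in separate phases? And where do the atoms stand, and what is the energy, close to the product end?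

None of this can be discussed until the terms are fixed. On bonding: the charges are IAO charges and the bond orders are of Wiberg's kind, in the IAO basis. On energy: barriers are counted from the minimum at the reactant end of the path; unless something else is named they are given in electronic energy, in the gas phase, at B3LYP-D3(BJ)/def2-SVP.

Now the phases of the path. According to the calculation, along the path the bonds change in one stage. For each bond to H7 there is a midpoint to locate: C7-H7 reaches half of its change at 37% of the stretch of the path in which the bonds change, and O9-H7 reaches half of its change at 45% of that stretch.

Where is the top? In the computed path the transition state comes at 34% of that stretch. As for its character, judged by how far the bond changes have come, the transition state is central.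

What does the three-membered ring look like at that place? The things to look at are H7 and its distances to its two partners, and the bond order on each side. There, at 34% of the stretch of the path in which the bonds change the electronic energy at B3LYP-D3(BJ)/def2-SVP in the gas phase is 86.8 kcal/mol above the minimum at the reactant end of the path, with O9-H7 at 1.19 Å (bond order 0.34), C7-H7 at 1.25 Å (0.48).

How high, then, is the top of the path? The calculation yields a barrier of 86.8 kcal/mol in electronic energy above the minimum at the reactant end of the path at B3LYP-D3(BJ)/def2-SVP in the gas phase. Is one figure enough for a careful reader? Beside it stands a barrier of 84.6 kcal/mol in electronic energy above the minimum at the reactant end of the path at ωB97M-V/def2-TZVP//B3LYP-D3(BJ)/def2-SVP in the gas phase.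

One question is left, and it concerns the other side of the top. Look next at the hydroxyl end of the molecule: how long is the bond of H7 to O9 near the end of the stretch, what remains between H7 and C7, and what does the energy stand at? The optimised path has a point close to the product end: at 93% of the stretch of the path in which the bonds change the electronic energy at B3LYP-D3(BJ)/def2-SVP in the gas phase is 64.1 kcal/mol above the minimum at the reactant end of the path, with O9-H7 at 0.98 Å (bond order 0.76), C7-H7 at 1.56 Å (0.05).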